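`Clc1ccccc1[C:5]#[N+:2][CH-:3][C:6](C1CC1)=[O:7]`

Read from the left, the open chain of the reactant runs through C5, N2, C3, C6 and O7. C5 bears a phenyl ring with a chlorine on the carbon next to the point of attachment, and a triple bond joins C5 to N2, which carries a formal positive charge. C3 bears one hydrogen and a formal negative charge. C6 is a carbonyl carbon with a cyclopropyl ring as its other substituent, and O7 is its oxygen. As drawn, the step reads `Clc1ccccc1[C:5]#[N+:2][CH-:3][C:6](C1CC1)=[O:7]>>Clc1ccccc1-[c:5]1[o:7][c:6](C2CC2)[cH:3][n:2]1`. As drawn, from left to right, this step is a ring closure of a C-acyl nitrile ylide to an oxazole.

The drawing shows one new bond, C5-O7, which closes a five-membered ring of C5, O7, C6, C3 and N2, and neither formal charge remains in the product. C5-N2 drops to a double bond, C6-O7 drops to a single bond, and C3-C6 rises to a double bond. The chlorine-bearing phenyl ring stays on C5 and the cyclopropyl ring stays on C6.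

The saddle point of this step and the minima on both sides were optimised at B3LYP-D3(BJ)/def2-SVP, in the gas phase. How high is the barrier to closing the ring, what is the energy of the step as a whole, and how far do these numbers differ when other levels are applied to those optimised structures?

For the energies of this discussion, unless something else is named, an energy here is an electronic energy at B3LYP-D3(BJ)/def2-SVP in the gas phase and a barrier is counted from the reactant at its lowest located minimum. For the closure of C5-O7, the calculation finds a barrier that comes to 1.6 kcal/mol above the reactant at its lowest located minimum, in electronic energy at B3LYP-D3(BJ)/def2-SVP in the gas phase. From the open chain to the ring, the step carries a reaction energy that comes to -35.7 kcal/mol between the reactant and the product, each at its lowest located minimum, in electronic energy at B3LYP-D3(BJ)/def2-SVP in the gas phase.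

ωB97X-D/def2-SVP has the basis set of the optimisation and another functional, and it comes next. Its single points yield a barrier that comes to 1.9 kcal/mol above the reactant at its lowest located minimum, in electronic energy at ωB97X-D/def2-SVP//B3LYP-D3(BJ)/def2-SVP in the gas phase. For the step as a whole they yield a reaction energy that comes to -42.9 kcal/mol between the reactant and the product, each at its lowest located minimum, in electronic energy at ωB97X-D/def2-SVP//B3LYP-D3(BJ)/def2-SVP in the gas phase. Going from B3LYP-D3(BJ)/def2-SVP to ωB97X-D/def2-SVP//B3LYP-D3(BJ)/def2-SVP, in electronic energy in the gas phase, moves the barrier, counted from the reactant at its lowest located minimum, by 0.3 kcal/mol: the two values count as about the same.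

The third level, M06-2X/6-31G(d), has another functional and another basis set. Here the closure of the ring comes out as a barrier that comes to 2.1 kcal/mol above the reactant at its lowest located minimum, in electronic energy at M06-2X/6-31G(d)//B3LYP-D3(BJ)/def2-SVP in the gas phase. The step as a whole comes out as a reaction energy that comes to -44.8 kcal/mol between the reactant and the product, each at its lowest located minimum, in electronic energy at M06-2X/6-31G(d)//B3LYP-D3(BJ)/def2-SVP in the gas phase. Going from B3LYP-D3(BJ)/def2-SVP to M06-2X/6-31G(d)//B3LYP-D3(BJ)/def2-SVP, in electronic energy in the gas phase, moves the barrier, counted from the reactant at its lowest located minimum, by 0.5 kcal/mol: the two values count as about the same.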